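`C[CH:6]=[O:2].C[CH2:1][N:9](N)N`

Bonds at C6, O2, C1 and N9: which are made and which are broken in `C[CH:6]=[O:2].C[CH2:1][N:9](N)N>>C[C@H:6]([O:2][CH2:1]C)[N:9](N)N`?

The bonds that change in this step: a carbon-nitrogen bond forms, a carbon-oxygen bond forms, a carbon-nitrogen bond breaks and a carbon-oxygen double bond becomes a single bond; the members of its class, steps that start from two molecules, drawn from a public data set and recomputed here, share this pattern. The class takes in which changing bonds share an atom and leaves out all else in a structure; in size the members go up to 10 non-hydrogen atoms.

What are the two molecules? `C[CH:6]=[O:2]` is acetaldehyde: its carbonyl carbon C6 bears a methyl group and one hydrogen and is double-bonded to O2, which bears nothing else. `C[CH2:1][N:9](N)N` is a chain of three nitrogens: the central atom N9 bears two amino groups and an ethyl group. The methylene carbon of that ethyl group, C1, bears a methyl group, two hydrogens and N9.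

Which atom takes which partner? N9-C6 forms between the central nitrogen and the carbonyl carbon. C1-O2 forms between the methylene carbon and the carbonyl oxygen. C1-N9 breaks. C6-O2 drops to a single bond.

What shape do the reacting atoms take at the saddle point? There C1, O2, C6 and N9 form a ring of four atoms.

What is new in the product? In `C[C@H:6]([O:2][CH2:1]C)[N:9](N)N` the ethyl group stands on O2, an ether oxygen that links C1 and C6. C6 bears O2, N9, a methyl group and a hydrogen: four different groups, drawn as one configuration. N9 bears C6 and the two amino groups.

Measured from the separated molecules, the two barriers share one level, B3LYP-D3(BJ)/def2-SVP, which also gave geometries and harmonic frequencies; each gas counts as ideal, 1 atm, 298.15 K; in this class two molecules meet at the saddle point. Zero-point energy, thermal enthalpy and entropy all change on the way up; the first two changes, and minus the temperature times the third, make the electronic barrier a free energy of activation. A correction of +13.8 kcal/mol leads from this step's barrier of 56.0 kcal/mol in electronic energy to 69.8 kcal/mol in free energy. At the saddle point the two partners travel and tumble as one body; the free motion that is lost shows in the entropy term, +13.4 kcal/mol by itself. In the 120 steps counted for this class the median correction is +14.0 kcal/mol, four in five from +11.8 kcal/mol to +15.4 kcal/mol; this step's correction lies inside that range. On a further step of the class add 14.0 kcal/mol to the electronic barrier and keep a margin of 2.2 kcal/mol: that held in at least four of five counted steps. For this step the sum is 70.0 kcal/mol, the computed barrier 69.8 kcal/mol: a gap of 0.2 kcal/mol, inside the margin.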